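In `C[N:1]=[C:9]=Nc1cccc(Cl)c1.[O:4]=[CH:6][OH:5]>>C[NH:1]/[C:9](=N/c1cccc(Cl)c1)[O:4][CH:6]=[O:5]` the bonds to be made are N1-H5 and C9-O4, and the bond to be broken is O5-H5. The step drawn here, read from left to right, is an addition of a carboxylic acid to a carbodiimide over a ring of six, giving the O-acylisourea.

What are the two molecules on the reactant side? One is a carbodiimide, with C9 as the central carbon of its two cumulated double bonds, one of them to N1. The other is formic acid: O4 is its carbonyl oxygen, O5 its hydroxyl oxygen, and H5 the hydrogen on O5.

What stands on the product side? One molecule. The former H5 now stands on N1, O4 links C9 to C6, and O5 is the carbonyl oxygen of the new formyl group.

What becomes of the multiple bonds at the reacting atoms? N1-C9 drops to a single bond. O4-C6 drops to a single bond, and C6-O5 rises to a double bond.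

What sits at the reacting atoms? N1 bears a methyl group. The other nitrogen on C9, which has no label, bears a phenyl ring with a chlorine meta to that nitrogen. C6 bears a hydrogen of its own, which has no label either.

Each reaction energy is the difference between the separate, relaxed molecules of the two sides: what the product side has, less what the reactant side has; the class is one in which two molecules become one; geometries, harmonic frequencies and energies are all computed at B3LYP-D3(BJ)/def2-SVP in the gas phase. This step has an electronic reaction energy of -20.6 kcal/mol; with zero-point energy it stands at -17.7 kcal/mol: a correction of +2.9 kcal/mol. Zero-point energy is what vibrations hold even at absolute zero, and the correction is its change from the reactant side to the product side; where two molecules join, part of their translation and rotation turns into new vibrations, which add to the product side's zero-point energy. Over 30,156 computed steps of every class in which two molecules become one (up to 28 non-hydrogen atoms), the middle one of the corrections is +4.5 kcal/mol; four in five stay between +3.4 kcal/mol and +5.6 kcal/mol; for a step whose class is not counted, that gives the rule by the count of molecules: electronic reaction energy plus 4.5 kcal/mol, margin 1.1 kcal/mol. That margin comes from the classes counted, most of them cycloadditions, and holds less often outside them. Among 71 counted steps of this class the median correction is +2.7 kcal/mol; +2.5 kcal/mol to +3.0 kcal/mol holds four in five; the step told here stands inside that range. To estimate the reaction energy with zero-point energy of a further step of this class, add 2.7 kcal/mol to its electronic reaction energy and allow a margin of 0.3 kcal/mol, that range's farthest reach from its median, which covers at least four in five of the counted steps; a margin here is on the correction alone, not on the reaction energy's own accuracy. The rule by the count of molecules, worked on this step, gives -16.1 kcal/mol where the calculation has -17.7 kcal/mol: 1.6 kcal/mol apart, outside that rule's margin of 1.1 kcal/mol. The class's rule, worked likewise: -20.6 kcal/mol plus 2.7 kcal/mol gives -17.9 kcal/mol, and that lies 0.2 kcal/mol from the computed -17.7 kcal/mol, inside the class's margin of 0.3 kcal/mol; here the class's rule comes nearer.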